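Which bonds change in `CC[CH2:7][C:4]1([N+:3](=[O:5])[O-:8])CCCC1>>CC[CH:7]=[C:4]1CCCC1.[N:3](=[O:5])[OH:8]`, and how high is the barrier of this step?

Three bonds are drawn to form or break: H7-O8 forms, H7-C7 breaks, and C4-N3 breaks. The step drawn here, read from left to right, is a five-centre loss of nitrous acid from a nitroalkane. The reactant `CC[CH2:7][C:4]1([N+:3](=[O:5])[O-:8])CCCC1` is a cyclopentane, and C4 is one of its five ring carbons. C4 carries no hydrogen: its four bonds go to two ring carbons, to the nitro nitrogen N3 and to C7, the methylene carbon at the head of a propyl chain. N3 bears two oxygens, O5 drawn with a double bond and O8 drawn with a single bond and a negative charge, and N3 itself carries the positive charge. C7 bears H7, a second hydrogen and an ethyl group. In the hydrocarbon `CC[CH:7]=[C:4]1CCCC1`, C7-C4 rises to a double bond that stands outside the ring, and C7 now bears one hydrogen. The second product, `[O:5]=[N:3][OH:8]`, is neutral nitrous acid, in which O8 now bears the former H7 and N3 has no bond to carbon.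

In this class one molecule passes through the saddle point; level, geometries and harmonic frequencies: B3LYP-D3(BJ)/def2-SVP, gas phase; both barriers count from the reactant at its lowest located minimum. To the electronic barrier is added the change in zero-point energy, the energy that a molecule's vibrations keep even at absolute zero. In electronic energy the barrier is 42.0 kcal/mol, with zero-point energy 36.7 kcal/mol: this step's correction comes to -5.3 kcal/mol. The corrections of 94 counted steps of the class have a median of -5.3 kcal/mol; four fifths lie from -5.5 kcal/mol to -4.9 kcal/mol; the step told here lies inside that range. For a further step of the class: its electronic barrier less 5.3 kcal/mol, margin 0.4 kcal/mol: enough in at least four of five counted steps. Here: 42.0 kcal/mol less 5.3 kcal/mol leaves 36.7 kcal/mol, against 36.7 kcal/mol computed: 0.0 kcal/mol apart, inside the margin.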